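The question is how the sulfine adds to the alkyne, where on the path the transition state lies, and at what pace each of the two new bonds forms.

As drawn, the reaction is `CCC/[C:6](C)=[S+:4]/[O-:5].c1cc([C:9]#[CH:2])co1>>CCC[C@@:6]1(C)[S:4][O:5][C:9](c2ccoc2)=[CH:2]1`. On the sulfine, C6 carries a methyl group and a propyl group and is double-bonded to S4. S4 carries a formal positive charge and is joined to O5, which carries a formal negative charge. On the alkyne, C9 carries a furan ring, and C2 is the terminal carbon, with one hydrogen on it. The three-atom unit C6, S4, O5 has C6 and O5 as its ends, and the triple bond has C2 and C9 as its ends. On the right, C6 is bonded to C2 and O5 to C9, so the furan ring stands on the carbon next to O5, and the carbon with the hydrogen stands next to C6.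

The step drawn here, read from left to right, is a 1,3-dipolar cycloaddition of a sulfine (a thiocarbonyl oxide) to an alkyne.

Two bonds form, C6-C2 and O5-C9. C6-S4 drops to a single bond. C2-C9 is a triple bond on the left and a double bond on the right. S4-O5 is drawn single on both sides. The ring on the right has five members, C6, S4, O5, C9 and C2, and S4 and O5 carry no formal charges there.

Two conventions are needed for the path. Bond orders are Wiberg bond orders in the IAO basis. Unless something else is named, an energy here is an electronic energy at B3LYP-D3(BJ)/def2-SVP in the gas phase, and a barrier is counted from the complex of the two partners.

Where does the transition state lie? The transition state comes at 33% of the stretch of the path in which the bonds change. Judged by how far the bond changes have come, the transition state is early.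

How high is that point? The climb to it comes out as a 21.8 kcal/mol barrier in electronic energy above the complex of the two partners at B3LYP-D3(BJ)/def2-SVP in the gas phase. Beside that stands a 29.6 kcal/mol barrier in electronic energy above the complex of the two partners at ωB97M-V/def2-TZVP//B3LYP-D3(BJ)/def2-SVP in the gas phase.

Do C6-C2 and O5-C9 change at one pace, or does one run on from the other? Along the path O5-C9 lags behind C6-C2. C6-C2 is half changed at 36% of the stretch of the path in which the bonds change, and O5-C9 is half changed at 63% of that stretch.

The lengths of C6-C2 and O5-C9 are the thing to read next. 48% into the stretch of the path in which the bonds change, the electronic energy at B3LYP-D3(BJ)/def2-SVP in the gas phase stands at 17.0 kcal/mol above the complex of the two partners; C6-C2 is 1.78 Å long (bond order 0.74), O5-C9 is 2.31 Å long (0.36).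

O5 and C9 are the pair to watch now, with C2 and C6 beside them. 99% into that stretch the energy stands at -31.9 kcal/mol; C6-C2 is 1.55 Å long (bond order 0.98), O5-C9 is 1.47 Å long (0.97).

At 99% of that stretch the path is not yet at its end: the energy there lies 17.4 kcal/mol above the minimum at the product end of the path. The step has a reaction energy in electronic energy between the minima at the two ends of the path at B3LYP-D3(BJ)/def2-SVP in the gas phase that comes to -49.3 kcal/mol. A basis as small as def2-SVP describes oxidised sulfur poorly. B3LYP-D3(BJ)/def2-SVP puts this step's reaction energy too low: on the same geometries ωB97M-V/def2-TZVP gives -41.5 kcal/mol.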